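The structures as drawn are `Br[c:7]1[cH:9][cH:1]o[cH:4]1` and `O=C/[CH:8]=[CH:3]/C(F)(F)F`. In the five-membered ring the oxygen is joined to C1 and C4, the two carbons that react. C4 is bonded to C7, which bears the bromine, and C1 is bonded to C9, which bears a hydrogen. In the open-chain partner C8 carries the aldehyde group and C3 the trifluoromethyl group. C1-C3 forms and C4-C8 forms. C1-C9 drops to a single bond, C7-C4 drops to a single bond, C3-C8 drops to a single bond, and C9-C7 rises to a double bond. The product `O=C[C@H]1[C@H](C(F)(F)F)[C@@H]2C=C(Br)[C@H]1O2` is a bicycle bridged by the oxygen. At the transition state the reacting atoms form a ring of six atoms, in the exo arrangement with the enal s-cis.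

The forecaster reasoned that giving up the cyclic stabilisation of the furan ring would keep the barrier up and leave the reaction only mildly exothermic. It reasoned that the aldehyde and trifluoromethyl groups would make the alkene electron-poor and suited to the furan. The forecaster thought the bromine would weaken the diene only slightly. It expected the s-cis form of the enal to add a small cost to the barrier.

A convention comes before any energy: energies are given in electronic energy at ωB97M-V/def2-TZVP//B3LYP-D3(BJ)/def2-SVP in the gas phase, unless something else is named, and a barrier is counted from the separated molecules. For this saddle point the calculation yields a barrier in electronic energy above the separated molecules at ωB97M-V/def2-TZVP//B3LYP-D3(BJ)/def2-SVP in the gas phase that comes to 13.9 kcal/mol. The blind forecast of 18.5 kcal/mol for the barrier in electronic energy above the separated molecules at ωB97M-V/def2-TZVP//B3LYP-D3(BJ)/def2-SVP in the gas phase was 4.6 kcal/mol too high. Across the step, the computed result is a reaction energy in electronic energy between the separate, relaxed molecules of the two sides at ωB97M-V/def2-TZVP//B3LYP-D3(BJ)/def2-SVP in the gas phase that comes to -18.0 kcal/mol. On that quantity, the blind forecast of -9.0 kcal/mol for the reaction energy in electronic energy between the separate, relaxed molecules of the two sides at ωB97M-V/def2-TZVP//B3LYP-D3(BJ)/def2-SVP in the gas phase was 9.0 kcal/mol too high.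

The same saddle point can be quoted at other levels of theory: with the saddle point and the minima on both sides kept as optimised at B3LYP-D3(BJ)/def2-SVP, the barrier in electronic energy above the separated molecules in the gas phase comes to 9.5 kcal/mol at B3LYP-D3(BJ)/def2-SVP, 9.7 kcal/mol at M06-2X/6-31G(d), 6.0 kcal/mol at PBE0-D3(BJ)/def2-SVP, 10.2 kcal/mol at PBE0-D3(BJ)/def2-TZVP and 13.9 kcal/mol at ωB97M-V/def2-TZVP. Each can be referred to the level of the geometry. Set against B3LYP-D3(BJ)/def2-SVP, M06-2X/6-31G(d)//B3LYP-D3(BJ)/def2-SVP moves the barrier, counted from the separated molecules, by 0.1 kcal/mol, which counts as about the same, both in electronic energy in the gas phase. Set against B3LYP-D3(BJ)/def2-SVP, PBE0-D3(BJ)/def2-SVP//B3LYP-D3(BJ)/def2-SVP lowers the barrier, counted from the separated molecules, by 3.6 kcal/mol, both in electronic energy in the gas phase. Set against B3LYP-D3(BJ)/def2-SVP, PBE0-D3(BJ)/def2-TZVP//B3LYP-D3(BJ)/def2-SVP moves the barrier, counted from the separated molecules, by 0.6 kcal/mol, which counts as about the same, both in electronic energy in the gas phase.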